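Start with the drawing: `Cl[C:4]1=[C:8](C2CCCC2)[C@H:2]2CC[C@@H:3]1[C:1]2=[O:7]>>[O+:7]#[C-:1].Cl[C:4]1=[CH:3]CC[CH:2]=[C:8]1C1CCCC1`. The carbonyl carbon C1, with its oxygen O7, forms a one-carbon bridge between C2 and C3, and each of those two ring carbons carries one hydrogen. C2 and C3 are also joined by a two-carbon bridge. C2 is bonded to C8, C3 is bonded to C4, and C4-C8 is a double bond. C4 bears the chlorine and C8 bears the cyclopentyl group. C3-C1 and C2-C1 break, and C1 leaves with O7 as carbon monoxide. In the ring left behind, C3-C4 rises to a double bond, C8-C2 rises to a double bond and C4-C8 drops to a single bond, while in the carbon monoxide C1-O7 rises to a triple bond. The diene `ClC1=CCCC=C1C1CCCC1` has a six-membered ring. The step drawn here, read from left to right, is a cheletropic loss of carbon monoxide from a cyclic ketone to a diene.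

How high is the barrier for this loss of carbon monoxide? And what happens to that number when the kind of energy, the method or the surroundings change? For everything that comes next, unless something else is named, an energy here is an electronic energy at ωB97M-V/def2-TZVP on geometries from B3LYP-D3(BJ)/def2-SVP in the gas phase and a barrier is counted from the reactant at its lowest located minimum. The step has a barrier of 39.5 kcal/mol at ωB97M-V/def2-TZVP//B3LYP-D3(BJ)/def2-SVP in the gas phase, in electronic energy, above the reactant at its lowest located minimum.

Now go through the kinds of energy one at a time. With zero-point energy included, the step has a barrier of 37.0 kcal/mol at ωB97M-V/def2-TZVP//B3LYP-D3(BJ)/def2-SVP in the gas phase, in electronic energy with zero-point energy, above the reactant at its lowest located minimum. The enthalpy of activation is the difference in heat content between the saddle point and the reactant. For enthalpy, the step has a barrier of 37.4 kcal/mol at ωB97M-V/def2-TZVP//B3LYP-D3(BJ)/def2-SVP in the gas phase, in enthalpy, above the reactant at its lowest located minimum. Free energy at one atmosphere brings a barrier of 36.6 kcal/mol at ωB97M-V/def2-TZVP//B3LYP-D3(BJ)/def2-SVP in the gas phase, in free energy (harmonic, 1 atm), above the reactant at its lowest located minimum. Treating the low modes differently brings a barrier of 36.6 kcal/mol at ωB97M-V/def2-TZVP//B3LYP-D3(BJ)/def2-SVP in the gas phase, in free energy (low modes after Grimme, 1 atm), above the reactant at its lowest located minimum. Changing the standard state brings a barrier of 36.6 kcal/mol at ωB97M-V/def2-TZVP//B3LYP-D3(BJ)/def2-SVP in the gas phase, in free energy (harmonic, 1 M), above the reactant at its lowest located minimum. With both changes, the step has a barrier of 36.6 kcal/mol at ωB97M-V/def2-TZVP//B3LYP-D3(BJ)/def2-SVP in the gas phase, in free energy (low modes after Grimme, 1 M), above the reactant at its lowest located minimum. The same comparison can be made with the method used for the geometries. There, the barrier, counted from the reactant at its lowest located minimum, falls by 2.5 kcal/mol when electronic energy with zero-point energy takes the place of electronic energy at B3LYP-D3(BJ)/def2-SVP in the gas phase. For enthalpy, the barrier, counted from the reactant at its lowest located minimum, falls by 2.1 kcal/mol when enthalpy takes the place of electronic energy at B3LYP-D3(BJ)/def2-SVP in the gas phase. For free energy, the barrier, counted from the reactant at its lowest located minimum, falls by 2.9 kcal/mol when free energy (harmonic, 1 atm) takes the place of electronic energy at B3LYP-D3(BJ)/def2-SVP in the gas phase.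

Next, keep the geometries and change the method. With the saddle point and the minima on both sides kept as optimised at B3LYP-D3(BJ)/def2-SVP, the barrier in electronic energy above the reactant at its lowest located minimum in the gas phase comes to 35.4 kcal/mol at B3LYP-D3(BJ)/def2-SVP, 34.6 kcal/mol at B3LYP-D3(BJ)/6-31G(d), 42.5 kcal/mol at PBE0-D3(BJ)/def2-SVP, 43.8 kcal/mol at ωB97X-D/def2-SVP and 39.5 kcal/mol at ωB97M-V/def2-TZVP. Each method can then be set against the one that produced the geometries. For the first comparison, from B3LYP-D3(BJ)/def2-SVP to PBE0-D3(BJ)/def2-SVP//B3LYP-D3(BJ)/def2-SVP the barrier, counted from the reactant at its lowest located minimum, rises by 7.1 kcal/mol; both barriers are in electronic energy in the gas phase. For the second, from B3LYP-D3(BJ)/def2-SVP to ωB97X-D/def2-SVP//B3LYP-D3(BJ)/def2-SVP the barrier, counted from the reactant at its lowest located minimum, rises by 8.4 kcal/mol; both barriers are in electronic energy in the gas phase. Changing only the basis set, from B3LYP-D3(BJ)/def2-SVP to B3LYP-D3(BJ)/6-31G(d)//B3LYP-D3(BJ)/def2-SVP the barrier, counted from the reactant at its lowest located minimum, moves by 0.8 kcal/mol: the two values count as about the same; both barriers are in electronic energy in the gas phase.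

With the first solvent model, at B3LYP-D3(BJ)/def2-SVP, in electronic energy, a conductor-like polarizable continuum model of acetonitrile in place of the gas phase raises the barrier, counted from the reactant at its lowest located minimum, by 1.7 kcal/mol. With a second model of that solvent, at B3LYP-D3(BJ)/def2-SVP, in electronic energy, the SMD (solvation model based on density) continuum model of acetonitrile in place of the gas phase raises the barrier, counted from the reactant at its lowest located minimum, by 2.9 kcal/mol. Turning to another solvent, at B3LYP-D3(BJ)/def2-SVP, in electronic energy, a conductor-like polarizable continuum model of toluene in place of the gas phase moves the barrier, counted from the reactant at its lowest located minimum, by 1.0 kcal/mol: the two values count as about the same. With its second model, at B3LYP-D3(BJ)/def2-SVP, in electronic energy, the SMD (solvation model based on density) continuum model of toluene in place of the gas phase raises the barrier, counted from the reactant at its lowest located minimum, by 2.2 kcal/mol.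

Where does the step lead? The step has a 9.0 kcal/mol reaction energy at B3LYP-D3(BJ)/def2-SVP in the gas phase, in electronic energy, between the minima at the two ends of the path. The path shows a 7.8 kcal/mol reaction energy at ωB97M-V/def2-TZVP//B3LYP-D3(BJ)/def2-SVP in the gas phase, in electronic energy, between the minima at the two ends of the path.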